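Read the drawing before trusting anything else, and begin with what sits on the reacting atoms: `COC(=O)C[N+:5](=[CH2:9])[O-:8].C[Se][CH:6]=[CH2:2]>>COC(=O)C[N:5]1[CH2:9][CH2:2][C@H:6]([Se]C)[O:8]1`. In the left-hand partner N5 carries a formal positive charge, and O8, bonded to it, a formal negative one. N5 also holds C9, a methylene end joined to it by a double bond, and a methylene link to the methyl ester group. That ester group sits one carbon away from N5, on no reacting atom. In the other partner C6 bears the methylseleno group and is joined by a double bond to C2, a methylene end. C2 carries nothing but its hydrogens, and C9 likewise.

As drawn, from left to right, this step is a 1,3-dipolar cycloaddition of a nitrone to an alkene.

What must change can be read off as well. C9-C2 forms and O8-C6 forms: two new bonds. C9-N5 drops to a single bond, and C2-C6 drops to a single bond. On the right of the arrow stands a ring of five atoms. The ester chain stays on N5 and the methylseleno group on C6.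

So much for the drawing; it carries no distance and no energy. Terms need pinning down before any number gets believed. The bond orders are of Wiberg's kind, in the IAO basis and the charges are IAO charges. Unless something else is named, barriers are counted from the complex of the two partners and given in electronic energy, in the gas phase, at B3LYP-D3(BJ)/def2-SVP.

Take the atoms that must meet. How far apart do C9 and C2 stand near the start of the stretch in which the bonds change, and O8 and C6, and what energy goes with that point? Once 1% of the stretch of the path in which the bonds change lies behind, the electronic energy at B3LYP-D3(BJ)/def2-SVP in the gas phase has come to 3.7 kcal/mol above the complex of the two partners; C9-C2 measures 2.75 Å (bond order 0.06), O8-C6 measures 2.66 Å (0.05).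

Where along that stretch does the transition state lie? The transition state is reached at 42% of the stretch of the path in which the bonds change. How high does it stand? The calculation gives a barrier that comes to 11.5 kcal/mol in electronic energy above the complex of the two partners at B3LYP-D3(BJ)/def2-SVP in the gas phase. Beside it stands a barrier that comes to 14.3 kcal/mol in electronic energy above the complex of the two partners at ωB97M-V/def2-TZVP//B3LYP-D3(BJ)/def2-SVP in the gas phase.

And by bond order, how far have the two forming bonds come at that saddle point? The two forming bonds have made 36% of their change in bond order at the transition state, on average: by that measure (under 40% early, over 60% late) it is early; where it lies on the way, in per cent of the stretch, is another measure. The path runs in one stage.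

Return now to the two new bonds. What do C9-C2 and O8-C6 measure at the middle of the stretch, and what bond orders do they carry there? Once 50% of the stretch of the path in which the bonds change lies behind, the electronic energy at B3LYP-D3(BJ)/def2-SVP in the gas phase has come to 10.4 kcal/mol above the complex of the two partners; C9-C2 measures 1.97 Å (bond order 0.58), O8-C6 measures 2.21 Å (0.37). At 50% of that stretch the path is not yet at its end: the energy there lies 38.1 kcal/mol above the minimum at the product end of the path. The calculation finds a reaction energy that comes to -27.7 kcal/mol in electronic energy between the minima at the two ends of the path at B3LYP-D3(BJ)/def2-SVP in the gas phase.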